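How much does the barrier of this step depend on the calculation behind it, and what do I allow for on the next step of its kind?

Let us take it patiently and begin with the four-membered ring of the reactant and the groups that sit on it: `CC[C@@:3]1(c2cccc([N+](=O)[O-])c2)[CH2:1][C:5](=O)[O:7]1>>CC[C:3](c1cccc([N+](=O)[O-])c1)=[O:7].O=[C:5]=[CH2:1]`. The step drawn here, read from left to right, is a [2+2] cycloreversion of a beta-lactone to a ketene and a carbonyl compound.

Go round the ring of the reactant: C3 is joined to C1, C1 to C5, C5 to O7, and O7 back to C3. C3 is a quaternary carbon and a stereocentre. Beyond its two ring bonds it carries an ethyl group and a benzene ring, and that benzene ring has a nitro group meta to C3. C1, next to it, is a plain methylene group with two hydrogens. C5 is the carbonyl carbon of the lactone: it carries an exocyclic oxygen through a double bond and is tied to the ring oxygen O7 as in an ester. O7 has nothing beyond its two ring bonds.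

Two bonds break, C1-C3 and O7-C5. They lie on opposite sides of the ring, so the ring comes apart into two fragments, one holding C3 and O7, the other holding C1 and C5. C3-O7 rises to a double bond, and C1-C5 rises to a double bond. The ethyl group, the benzene ring and the nitro group have no bond among those that change. What is new in the products is a ketone, in which O7 is the carbonyl oxygen on C3 and the stereocentre is gone, and a ketene, in which the methylene end C1 is doubly bonded to C5, which still carries its exocyclic oxygen.

Gas phase, electronic energies, barriers from the reactant at its lowest located minimum; the geometries come from B3LYP-D3(BJ)/def2-SVP. From B3LYP-D3(BJ)/def2-SVP to B3LYP-D3(BJ)/def2-TZVP this step's barrier goes from 48.5 kcal/mol to 45.7 kcal/mol: by -2.8 kcal/mol. That move has a median of -2.8 kcal/mol in its class (164 steps computed alike) and runs from -3.6 kcal/mol to -2.3 kcal/mol in eight of ten: this step lies inside that span. For a next step of this class computed alike: add the class's median to the barrier at B3LYP-D3(BJ)/def2-SVP and allow for 0.8 kcal/mol: in eight of ten or more of these steps the sum lay that near the barrier at B3LYP-D3(BJ)/def2-TZVP. On this step itself 48.5 kcal/mol with the median added gives 45.7 kcal/mol, 0.0 kcal/mol from the 45.7 kcal/mol at B3LYP-D3(BJ)/def2-TZVP: within that allowance; with nothing added the two barriers lie 2.8 kcal/mol apart; this step is one of the 164 steps counted. This step's barrier is better taken from ωB97M-V/def2-TZVP, which on the same geometries gives 55.0 kcal/mol.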